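Student: When someone quotes the barrier for this cycloaddition, which number do they mean?

Tutor: Let us start from the structures. In `O=[C:2]=[CH:4]F` the fluorine sits on C4, and C2 is the central carbon that also carries the oxygen. In `CO[C:7](OC)=[CH2:6]` both methoxy groups sit on C7, while C6 is a bare methylene end. In the product `CO[C:7]1(OC)[C@@H:4](F)[C:2](=O)[CH2:6]1` C2-C6 forms and C4-C7 forms, so a four-membered ring closes with the ketone at C2.

A forecaster who saw only these structures reasoned that the methoxy oxygens push electron density onto C6. It reasoned that C6 attacks the electrophilic C2, and that C7 then closes onto C4. The forecaster thought that the fluorine makes the ketene still more electrophilic, so it expected an easier climb than a simple ketene with a simple alkene would need. For the reaction energy, the forecaster argued that two pi bonds are traded for two sigma bonds. It expected the high energy of the cumulene to outweigh the cost of the small ring, so the step should release a good deal of energy.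

Now we need a convention: the level is ωB97M-V/def2-TZVP//B3LYP-D3(BJ)/def2-SVP in the gas phase and the energies are given in electronic energy, unless something else is named; a barrier is counted from the separated molecules. For this saddle point the calculation finds a -1.6 kcal/mol barrier in electronic energy above the separated molecules at ωB97M-V/def2-TZVP//B3LYP-D3(BJ)/def2-SVP in the gas phase. The blind forecast of 8.0 kcal/mol for the barrier in electronic energy above the separated molecules at ωB97M-V/def2-TZVP//B3LYP-D3(BJ)/def2-SVP in the gas phase lies 9.6 kcal/mol over the calculated value. On the energy of the whole step, the blind forecast of -36.0 kcal/mol for the reaction energy in electronic energy between the separate, relaxed molecules of the two sides at ωB97M-V/def2-TZVP//B3LYP-D3(BJ)/def2-SVP in the gas phase lies 3.7 kcal/mol over the calculated value.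

That was only one way of quoting the same saddle point. Take the kinds of energy in turn. With the vibrations at rest included, the result is a 0.3 kcal/mol barrier in electronic energy with zero-point energy above the separated molecules at ωB97M-V/def2-TZVP//B3LYP-D3(BJ)/def2-SVP in the gas phase. Next in line stands a -0.3 kcal/mol barrier in enthalpy above the separated molecules at ωB97M-V/def2-TZVP//B3LYP-D3(BJ)/def2-SVP in the gas phase. For the free energy, going from electronic energy to free energy (harmonic, 1 atm) at B3LYP-D3(BJ)/def2-SVP in the gas phase raises the barrier, counted from the separated molecules, by 14.7 kcal/mol. The same saddle point then has a 13.2 kcal/mol barrier in free energy (harmonic, 1 atm) above the separated molecules at ωB97M-V/def2-TZVP//B3LYP-D3(BJ)/def2-SVP in the gas phase. The low modes can be treated differently, and this yields a 13.3 kcal/mol barrier in free energy (low modes after Grimme, 1 atm) above the separated molecules at ωB97M-V/def2-TZVP//B3LYP-D3(BJ)/def2-SVP in the gas phase. One choice remains, the standard state. For dissolved species the standard state of a free energy is a concentration of one mole per litre in place of a gas at one atmosphere. Quoted that way, the step has an 11.4 kcal/mol barrier in free energy (low modes after Grimme, 1 M) above the separated molecules at ωB97M-V/def2-TZVP//B3LYP-D3(BJ)/def2-SVP in the gas phase.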